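In the step `c1cc[c:5]([CH-:3][O:9][CH2:7]/[CH:2]=[CH:8]/C2CC2)cc1>>c1cc[c:5]([C@@H:3]([C@@H:8](C2CC2)[CH:2]=[CH2:7])[O-:9])cc1`, C3 is the carbanion carbon: it carries the formal negative charge, one hydrogen and the phenyl ring, attached through C5, and it is bonded to O9. O9 links C3 to the methylene carbon C7. C7 is bonded to C2, C2 is joined by a double bond to C8, and C8 bears the cyclopropyl group and one hydrogen. Reading the two sides against each other gives the changes in bonding. C8-C3 forms and C7-O9 breaks. C2-C7 rises to a double bond, and C8-C2 drops to a single bond. On the right, O9 carries the formal negative charge, and the cyclopropyl group stays on C8, now beside a vinyl group made of C2 and C7. The step drawn here, read from left to right, is a [2,3]-Wittig rearrangement.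

The saddle point and the minima on both sides were optimised at B3LYP-D3(BJ)/def2-SVP, and each other level here is a single point on those structures. How high is the barrier to this reorganisation, what energy separates the two sides, and how far do these numbers differ from level to level? Throughout, energies are given in electronic energy at B3LYP-D3(BJ)/def2-SVP in the gas phase, unless something else is named, and a barrier is counted from the reactant at its lowest located minimum. The step meets a 4.1 kcal/mol barrier in electronic energy above the reactant at its lowest located minimum at B3LYP-D3(BJ)/def2-SVP in the gas phase. Its energy balance is a reaction energy of -20.3 kcal/mol in electronic energy between the separate, relaxed molecules of the two sides at B3LYP-D3(BJ)/def2-SVP in the gas phase.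

The basis set comes next: a single point at B3LYP-D3(BJ)/def2-TZVP keeps the functional of the optimisation and replaces the basis set. The step now shows a 3.3 kcal/mol barrier in electronic energy above the reactant at its lowest located minimum at B3LYP-D3(BJ)/def2-TZVP//B3LYP-D3(BJ)/def2-SVP in the gas phase. Its energy balance is a reaction energy of -22.6 kcal/mol in electronic energy between the separate, relaxed molecules of the two sides at B3LYP-D3(BJ)/def2-TZVP//B3LYP-D3(BJ)/def2-SVP in the gas phase. In electronic energy in the gas phase, the change from B3LYP-D3(BJ)/def2-SVP to B3LYP-D3(BJ)/def2-TZVP//B3LYP-D3(BJ)/def2-SVP moves the barrier, counted from the reactant at its lowest located minimum, by 0.8 kcal/mol, which counts as about the same.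

Another single point, at PBE0-D3(BJ)/def2-TZVP, keeps that basis set and replaces the functional. Here the step shows a 5.2 kcal/mol barrier in electronic energy above the reactant at its lowest located minimum at PBE0-D3(BJ)/def2-TZVP//B3LYP-D3(BJ)/def2-SVP in the gas phase. Its energy balance is a reaction energy of -23.3 kcal/mol in electronic energy between the separate, relaxed molecules of the two sides at PBE0-D3(BJ)/def2-TZVP//B3LYP-D3(BJ)/def2-SVP in the gas phase. In electronic energy in the gas phase, the change from B3LYP-D3(BJ)/def2-SVP to PBE0-D3(BJ)/def2-TZVP//B3LYP-D3(BJ)/def2-SVP raises the barrier, counted from the reactant at its lowest located minimum, by 1.1 kcal/mol.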